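`CO[c:3]1[cH:6][cH:8]o[cH:9]1.COC(=O)[CH:5]=[CH2:7]`

Let us put one position on the board: the group on C5, the alkene carbon of the partner that carries a substituent. We try four groups there, and we take them in this order: methoxycarbonyl, formyl, carbamoyl, methylcarbamoyl. The other reactant is the same every time, `COc1ccoc1`, a five-membered ring with one oxygen in it and a methoxy group on one of its carbons. We write the whole reaction once, for the methoxycarbonyl member, with labels on the atoms that react: `CO[c:3]1[cH:6][cH:8]o[cH:9]1.COC(=O)[CH:5]=[CH2:7]>>COC(=O)[C@H:5]1[C@H:9]2O[C@H:8]([CH:6]=[C:3]2OC)[CH2:7]1`.

Let us walk round those labels slowly. In the ring, C3 carries the methoxy group. C9 stands between C3 and the ring oxygen, C8 stands on the other side of that oxygen, and C6 joins C8 to C3. The four ring carbons therefore run C9, C3, C6, C8, and the two ends of that chain both touch the ring oxygen. In the partner, `COC(=O)[CH:5]=[CH2:7]`, C7 is the methylene end and C5 is the carbon that bears the group.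

All four members share the same change of bonds. Two bonds form, C8-C7 and C9-C5, and the reacting atoms make a ring of six at the transition state: C8, C6, C3, C9, C5, C7. C6-C3 rises to a double bond. C8-C6 and C3-C9 each drop to a single bond, and so does C7-C5. No bond breaks. The ring oxygen stays on C8 and on C9, and in the product, `COC(=O)[C@@H]1C[C@H]2C=C(OC)[C@@H]1O2`, it stands as a bridge across the new six-membered carbon ring.

Now we look at what differs. The varied group sits directly on C5, one of the reacting atoms, and C5 is the partner's end of the new bond C9-C5. The other new bond, C8-C7, starts at the methylene end, one atom along from the group. Each of the four groups joins C5 through a carbonyl carbon, and the partners are `C=CC(=O)OC`, `C=CC=O`, `C=CC(N)=O` and `C=CC(=O)NC`. What separates them is the third atom on that carbonyl carbon. In the methoxycarbonyl member it is an oxygen that carries a methyl group, and in the formyl member it is a hydrogen. In the carbamoyl and methylcarbamoyl members it is a nitrogen, and those two differ from each other by one methyl group on that nitrogen. We have, as drawn, a pair with nitrogen in that place and a pair with oxygen or hydrogen there.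

That leaves several questions open on the board. How high is the barrier in each member? Does anything else change from member to member alongside it? And which of the two new bonds has come further when the system reaches the transition state?

Before we write any energy, we agree on a convention: unless something else is named, an energy here is an electronic energy at ωB97M-V/def2-TZVP on geometries from B3LYP-D3(BJ)/def2-SVP in the gas phase, and a barrier is counted from the separated molecules. The members are compared by their exo transition states, and the endo ones are left out. We start with the pair that has oxygen or hydrogen beside the carbonyl carbon. The barrier in electronic energy above the separated molecules at ωB97M-V/def2-TZVP//B3LYP-D3(BJ)/def2-SVP in the gas phase for the methoxycarbonyl member, 17.4 kcal/mol, and that for the formyl member, 18.1 kcal/mol, are about the same. Now the pair with nitrogen in that place: the barrier in electronic energy above the separated molecules at ωB97M-V/def2-TZVP//B3LYP-D3(BJ)/def2-SVP in the gas phase for the carbamoyl member, 18.3 kcal/mol, and that for the methylcarbamoyl member, 19.0 kcal/mol, are about the same. Over all four members the calculation spans a range of 1.6 kcal/mol between the lowest and the highest value of the barrier in electronic energy above the separated molecules at ωB97M-V/def2-TZVP//B3LYP-D3(BJ)/def2-SVP in the gas phase in the series. Beside it we write a range of 2.0 kcal/mol between the lowest and the highest value of the barrier in electronic energy above the separated molecules at B3LYP-D3(BJ)/def2-SVP in the gas phase in the series.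

What else changes from member to member? We take one quantity at a time, and the reaction energy goes on the board first. Every member turns the same ring into a bridged product, with two new bonds made, and we want that number for each group. We set the members down in rising order of the reaction energy in electronic energy between the separate, relaxed molecules of the two sides at ωB97M-V/def2-TZVP//B3LYP-D3(BJ)/def2-SVP in the gas phase: the carbamoyl member, -22.3 kcal/mol, and the methylcarbamoyl member, -22.1 kcal/mol, about the same; the methoxycarbonyl member, -19.6 kcal/mol; the formyl member, -18.5 kcal/mol.

Next comes the geometry of the saddle point. There are two forming bonds to measure, and we take the one at the methylene end on its own. In rising order of the length of C8-C7 at the transition state: the formyl member, 1.93 Å; the carbamoyl member, 1.98 Å, and the methoxycarbonyl member, 1.98 Å, and the methylcarbamoyl member, 1.99 Å, about the same. Then we turn to the bond that reaches the carbon with the group. In rising order of the length of C9-C5 at the transition state: the methylcarbamoyl member, 2.28 Å, and the carbamoyl member, 2.29 Å, and the methoxycarbonyl member, 2.30 Å, about the same; the formyl member, 2.42 Å.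

Lengths are one measure and bond orders are another, and we now say which bond orders we mean: the bond orders are of Wiberg's kind, in the IAO basis, at B3LYP-D3(BJ)/def2-SVP. How far has the change in bond order got at the saddle point? For the pair with oxygen or hydrogen beside the carbonyl carbon, the two forming bonds have made 44% of their change in bond order on average at the transition state of the methoxycarbonyl member, and the two forming bonds have made 43% of their change in bond order on average at the transition state of the formyl member. For the pair with nitrogen, the two forming bonds have made 45% of their change in bond order on average at the transition state of the carbamoyl member, and the two forming bonds have made 45% of their change in bond order on average at the transition state of the methylcarbamoyl member. Where on the path does that put the saddle point? The transition state is central in all four members.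

One more quantity remains, and it is a single number for each member: how evenly do the two forming bonds change? In rising order of the synchronicity at the transition state: the formyl member, 0.68; the methoxycarbonyl member, 0.77, and the carbamoyl member, 0.80, and the methylcarbamoyl member, 0.81, about the same. The formyl member gets a question of its own: which of its two forming bonds has come further? At the transition state of the formyl member, C8-C7 is further along than C9-C5.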